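`Clc1ccc2c(c1)[C:3](=[O:6])[C@@H](Br)CCO2.[RuH:5]<-1<-2<-3<-4<-5<-6(<-[cH]7[cH]1[c]5([cH]4[cH]3[c]27C(C)C)C)[O]CC[NH:1]6C`

Across this step the chlorine-bearing benzene ring stays intact, as do the seven-membered ether ring fused to it, the bromine on the carbon bonded to C3, the ring ligand on Ru5 and the chelate ring that holds N1 on the metal. What changes lies in a compact group of atoms between the organic partner and the metal complex.

The step takes a cyclic aryl ketone and a ruthenium hydride to the corresponding alcohol and a ruthenium amido complex: `Clc1ccc2c(c1)[C:3](=[O:6])[C@@H](Br)CCO2.[RuH:5]<-1<-2<-3<-4<-5<-6(<-[cH]7[cH]1[c]5([cH]4[cH]3[c]27C(C)C)C)[O]CC[NH:1]6C>>Clc1ccc2c(c1)[C@@H:3]([OH:6])[C@@H](Br)CCO2.[Ru:5]<-1<-2<-3<-4<-56([N:1](CC[O]6)C)<-[c]6(C(C)C)[cH]1[cH]5[c]2([cH]3[cH]46)C`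

The change drawn is a transfer of two hydrogens, one from ruthenium and one from nitrogen, to a carbonyl group. The ligands of Ru5 at the start include cymene and an amino alkoxide. The ring ligand carries a methyl group and an isopropyl group, and the alkoxide oxygen and N1 close a five-membered chelate ring on Ru5. Behind both geometries and energies stands a neural network potential, OrbMol v2. On the starting side, Ru5 also holds H5, and N1 holds H1 beside its methyl group. In the ketone, C3 is bonded to O6, to the aromatic ring and to the carbon carrying bromine. By the drawing, C3-H5 and O6-H1 form while Ru5-H5 and N1-H1 break. The product side shows a secondary alcohol, with C3 as a new stereocentre, and a metal complex in which N1 carries its methyl group and the chelate bridge.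

The drawing leaves several questions open. Do the partners remain together as one unit on each side of the step? How do they lie against each other? Do the two hydrogens travel in step, or does one run ahead? How much energy does the passage cost, what does it return, and does anything interrupt the path?

Take the assembly first. The two drawn molecules lie together as one complex at the start and at the end. In the arrangement computed, the aromatic ring on C3 faces the ring ligand of Ru5.

Now take the moving atoms. C3-H5 reads 1.47 Å at the saddle, and at the saddle point Ru5-H5 comes to 1.72 Å. N1-H1 measures 1.04 Å at the saddle, and at the saddle point O6-H1 comes to 1.69 Å. At this saddle point the hydride is in motion, and the proton stays on nitrogen. The angle Ru5-H5-C3 is 153° in the transition state, and the angle N1-H1-O6 is 162° at the saddle point. O6-C3 comes to 1.26 Å at the saddle point, and Ru5-N1 is 2.14 Å at the saddle point. Bond lengths at the start and the end are left out, as too few were checked.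

The energies come last. OrbMol v2 imitates ωB97M-V/def2-TZVPD, and a small network taught at that level on similar steps corrected the electronic energies. Zero-point energy is left out of the electronic energies, and a hydrogen moves in this step. Gas-phase electronic energy is meant, counted from the starting form. From there the path climbs to a saddle point 5.9 kcal/mol above the start. Only one starting arrangement and conformer of the partners was followed. The step ends 3.4 kcal/mol below its start. The path runs through to the alcohol, and it is less sure that no ion pair, with the hydride alone moved, lies on the way behind a saddle point of its own. Just this one step of the cycle was calculated.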